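What can be read off the drawing before any energy is asked for? The azide `N#CC[N:7]=[N+:2]=[N-:3]` carries a cyanomethyl group on N7, and N2 and N3 continue the chain. The alkene partner `C/[CH:4]=[CH:6]/C=O` has a methyl group on C4 and a formyl group on C6. In the product `C[C@H:4]1[N:3]=[N:2][N:7](CC#N)[C@@H:6]1C=O` two new bonds are drawn: N7-C6 forms and N3-C4 forms, so a ring of five atoms closes, with the methyl and formyl groups on neighbouring ring carbons.

How high would one set the climb from the structures alone? The forecaster reasoned that the main interaction should run from an occupied orbital of the azide into an empty orbital of the enal. It reasoned that the cyanomethyl group would take away some of the azide's nucleophilic push. The methyl group on C4 was expected to add somewhat to the barrier. The forecaster assumed that the s-trans shape of the enal would cost nothing extra. It thought that azides should add to such alkenes sluggishly. For the reaction energy, the forecaster argued that two pi bonds would be traded for two sigma bonds, but that azide and enal would each give up stabilisation of their own.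

Which number is meant by the barrier has to be fixed before one is quoted: unless something else is named, an energy here is an electronic energy at ωB97M-V/def2-TZVP on geometries from B3LYP-D3(BJ)/def2-SVP in the gas phase, and a barrier is counted from the separated molecules. On the height of the saddle point, the blind forecast of 19.5 kcal/mol for the barrier in electronic energy above the separated molecules at ωB97M-V/def2-TZVP//B3LYP-D3(BJ)/def2-SVP in the gas phase was 1.0 kcal/mol too high, which counts as a hit. For the energy balance of the two sides, the blind forecast of -23.0 kcal/mol for the reaction energy in electronic energy between the separate, relaxed molecules of the two sides at ωB97M-V/def2-TZVP//B3LYP-D3(BJ)/def2-SVP in the gas phase was 6.5 kcal/mol too high.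

What do the same geometries give at other levels? Side by side, the barrier in electronic energy above the separated molecules in the gas phase, always with the saddle point and the minima on both sides as optimised at B3LYP-D3(BJ)/def2-SVP, comes to 12.2 kcal/mol at B3LYP-D3(BJ)/def2-SVP, 14.9 kcal/mol at M06-2X/6-31G(d), 11.9 kcal/mol at PBE0-D3(BJ)/def2-SVP, 18.1 kcal/mol at ωB97X-D/6-311+G(d,p) and 18.5 kcal/mol at ωB97M-V/def2-TZVP. Each can then be set against the geometry's own level. In electronic energy in the gas phase, the change from B3LYP-D3(BJ)/def2-SVP to PBE0-D3(BJ)/def2-SVP//B3LYP-D3(BJ)/def2-SVP moves the barrier, counted from the separated molecules, by 0.3 kcal/mol, which counts as about the same. In electronic energy in the gas phase, the change from B3LYP-D3(BJ)/def2-SVP to M06-2X/6-31G(d)//B3LYP-D3(BJ)/def2-SVP raises the barrier, counted from the separated molecules, by 2.7 kcal/mol. And for the remaining functional with a shift of its own, in electronic energy in the gas phase, the change from B3LYP-D3(BJ)/def2-SVP to ωB97X-D/6-311+G(d,p)//B3LYP-D3(BJ)/def2-SVP raises the barrier, counted from the separated molecules, by 5.9 kcal/mol.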